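`C/[C:5](=[CH:7]/[C:2](C(F)(F)F)=[O:1])[O:9][C:8](=O)c1ccncc1`

We have one bond to make, O1-C8, and one to break, O9-C8, and the step on the board reads `C/[C:5](=[CH:7]/[C:2](C(F)(F)F)=[O:1])[O:9][C:8](=O)c1ccncc1>>C[C:5](/[CH:7]=[C:2](/C(F)(F)F)[O:1][C:8](=O)c1ccncc1)=[O:9]`. The step drawn here, read from left to right, is a 1,5-shift of an acyl group between the two oxygens of an enol ester of a 1,3-dicarbonyl compound.

Let us read the left side slowly. C8 is a carbonyl carbon that carries the pyridine ring, and it is tied to O9. O9 stands on C5, which also bears the methyl group. C7-C5 is a double bond, C7 links on to C2, and C2 bears the trifluoromethyl group and the carbonyl oxygen O1. On the right side the acyl group stands on O1. The chain between the two oxygens has to reorganise in the same step: C5-O9 rises to a double bond, C7-C5 drops to a single bond, C2-C7 rises to a double bond and O1-C2 drops to a single bond.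

Two questions stay open. How high is the saddle point that takes C8 from O9 over to O1? And how far does that number differ from one level of theory to another?

The saddle point and the minima on both sides are optimised at B3LYP-D3(BJ)/def2-SVP in the gas phase, and every other level is a single point on those geometries. Unless something else is named, an energy here is an electronic energy at B3LYP-D3(BJ)/def2-SVP in the gas phase, and a barrier is counted from the reactant at its lowest located minimum.

We go through the other levels one by one. Going from B3LYP-D3(BJ)/def2-SVP to B3LYP/6-31G(d)//B3LYP-D3(BJ)/def2-SVP, in electronic energy in the gas phase, moves the barrier, counted from the reactant at its lowest located minimum, by 0.3 kcal/mol, which counts as about the same. Next on the board, going from B3LYP-D3(BJ)/def2-SVP to B3LYP-D3(BJ)/def2-TZVP//B3LYP-D3(BJ)/def2-SVP, in electronic energy in the gas phase, moves the barrier, counted from the reactant at its lowest located minimum, by 0.0 kcal/mol, which counts as about the same. On the line below, going from B3LYP-D3(BJ)/def2-SVP to PBE0-D3(BJ)/def2-SVP//B3LYP-D3(BJ)/def2-SVP, in electronic energy in the gas phase, moves the barrier, counted from the reactant at its lowest located minimum, by 0.1 kcal/mol, which counts as about the same. Two levels remain, and we write up this one now: going from B3LYP-D3(BJ)/def2-SVP to ωB97X-D/6-311+G(d,p)//B3LYP-D3(BJ)/def2-SVP, in electronic energy in the gas phase, raises the barrier, counted from the reactant at its lowest located minimum, by 2.4 kcal/mol. On the last line, going from B3LYP-D3(BJ)/def2-SVP to ωB97X-D/def2-SVP//B3LYP-D3(BJ)/def2-SVP, in electronic energy in the gas phase, raises the barrier, counted from the reactant at its lowest located minimum, by 2.7 kcal/mol.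

Where do the barriers themselves stand, level by level? With the saddle point and the minima on both sides kept as optimised at B3LYP-D3(BJ)/def2-SVP, the barrier in electronic energy above the reactant at its lowest located minimum in the gas phase comes to 15.5 kcal/mol at B3LYP-D3(BJ)/def2-SVP, 15.2 kcal/mol at B3LYP/6-31G(d), 15.5 kcal/mol at B3LYP-D3(BJ)/def2-TZVP, 15.6 kcal/mol at PBE0-D3(BJ)/def2-SVP, 17.9 kcal/mol at ωB97X-D/6-311+G(d,p) and 18.2 kcal/mol at ωB97X-D/def2-SVP.

Now the two ends of the step. We write down a reaction energy of 0.3 kcal/mol in electronic energy between the separate, relaxed molecules of the two sides at B3LYP-D3(BJ)/def2-SVP in the gas phase, and beside it a reaction energy of 0.2 kcal/mol in electronic energy between the separate, relaxed molecules of the two sides at B3LYP/6-31G(d)//B3LYP-D3(BJ)/def2-SVP in the gas phase. The next two entries are a reaction energy of 0.7 kcal/mol in electronic energy between the separate, relaxed molecules of the two sides at B3LYP-D3(BJ)/def2-TZVP//B3LYP-D3(BJ)/def2-SVP in the gas phase and a reaction energy of 0.3 kcal/mol in electronic energy between the separate, relaxed molecules of the two sides at PBE0-D3(BJ)/def2-SVP//B3LYP-D3(BJ)/def2-SVP in the gas phase. The board closes with a reaction energy of 0.3 kcal/mol in electronic energy between the separate, relaxed molecules of the two sides at ωB97X-D/6-311+G(d,p)//B3LYP-D3(BJ)/def2-SVP in the gas phase and a reaction energy of 0.1 kcal/mol in electronic energy between the separate, relaxed molecules of the two sides at ωB97X-D/def2-SVP//B3LYP-D3(BJ)/def2-SVP in the gas phase.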